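Problem. Take the reaction `C=C[C:7](C)([NH2:5])[NH:3]C.[H]/[N:9]=[N:6]/[H]>>[H]/[N:5]=[C:7](\C)C=C.C[NH:3][NH:6][NH2:9]`. How high is the barrier, and what are the lengths of N9-H5, N6-N3, H5-N5 and N3-C7 at the transition state? The convention for the answer is this. Bond orders (Wiberg, IAO basis) and IAO charges are ours, at B3LYP-D3(BJ)/def2-SVP on the geometries of the RGD1 data set. The saddle point and the energies are that set's own: electronic energies at B3LYP-D3/TZVP in the gas phase, each side as the set optimised it, each molecule on its own. The set assigned the saddle point to this reaction with a trained classifier, and it reports no path followed from it at a DFT level.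

Solution. What has to be known before any number? The bonds. In `C=C[C:7](C)([NH2:5])[NH:3]C` C7 carries two nitrogen atoms, N5 and N3, and N5 holds H5. In the products the former H5 sits on N9 and N3 is bonded to N6. So N9-H5 forms, N6-N3 forms, H5-N5 breaks and N3-C7 breaks. In the drawn structures C7-N5 rises to a double bond and N6-N9 drops to a single bond. The reacting atoms H5, N5, C7, N3, N6 and N9 close a ring of six at the saddle point.

What does that ring look like? The optimised saddle point has lengths of 1.09 Å for N9-H5 and 1.89 Å for N6-N3 and 1.65 Å for H5-N5 and 1.67 Å for N3-C7 at the transition state.

How far has each bond changed in this picture? For the hydrogen: N9-H5 stands at 75% of its change in bond order, and H5-N5 stands at 76% of its change in bond order. For the heavy atoms: N6-N3 stands at 57% of its change in bond order, and N3-C7 stands at 30% of its change in bond order. At the transition state, N9-H5 is further along than N3-C7. How even is the whole? The bond orders yield a synchronicity of 0.82 at the transition state, and this is a central transition state.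

How high is the climb? The calculation finds a 38.3 kcal/mol barrier above the separate reactants. What do the two sides differ by? The step has a reaction energy of 0.3 kcal/mol. The back reaction meets a reverse barrier of 38.0 kcal/mol above the separate products.

Answer: a barrier of 38.3 kcal/mol above the separate reactants at B3LYP-D3/TZVP; N9-H5 at 1.09 Å and N6-N3 at 1.89 Å and H5-N5 at 1.65 Å and N3-C7 at 1.67 Å at the transition state.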